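Which groups sit on the reacting atoms? The step as drawn is `C1CC1[N+:8](=[CH2:7])[O-:6].C1COC([C:4]#[CH:5])O1>>C1COC([C:4]2=[CH:5][CH2:7][N:8](C3CC3)[O:6]2)O1`. In `[CH2:7]=[N+:8]([O-:6])C1CC1`, C7 is a bare methylene end, N8 carries the cyclopropyl group and the formal positive charge, and O6 has the formal negative charge. In `[CH:5]#[C:4]C1OCCO1`, C5 is the terminal alkyne carbon with its hydrogen, and C4 carries the dioxolane ring through that ring's acetal carbon. What must change? C7-C5 forms and O6-C4 forms, closing a five-membered ring of C4, C5, C7, N8 and O6. C7-N8 drops to a single bond, and C5-C4 ends as a double bond.

The step drawn here, read from left to right, is a 1,3-dipolar cycloaddition of a nitrone to an alkyne.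

How high should such a step climb? The forecaster reasoned that bending the linear alkyne would cost energy. It thought both partners would have to distort in one concerted event. The forecaster judged the acetal carbon a weak activator of the alkyne. The barrier was expected to sit above that of the same dipole adding to an activated alkene. And the overall energy? The forecaster reasoned that two pi bonds would give way to two sigma bonds. It argued that the charge separation of the dipole would be relieved. The reaction energy should be strongly negative.

Before any figure can be trusted, one has to know what kind of figure it is. Unless the sentence names something else, read every energy as electronic energy at ωB97M-V/def2-TZVP on geometries from B3LYP-D3(BJ)/def2-SVP in the gas phase and every barrier as measured from the complex of the two partners. The step has to clear a 16.1 kcal/mol barrier at ωB97M-V/def2-TZVP//B3LYP-D3(BJ)/def2-SVP in the gas phase, in electronic energy, above the complex of the two partners. The blind forecast of 14.0 kcal/mol for the barrier in electronic energy above the complex of the two partners at ωB97M-V/def2-TZVP//B3LYP-D3(BJ)/def2-SVP in the gas phase was 2.1 kcal/mol too low.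

Is that the whole meaning of the word barrier? Nuclear motion has to be asked about next. First comes a 16.6 kcal/mol barrier at ωB97M-V/def2-TZVP//B3LYP-D3(BJ)/def2-SVP in the gas phase, in electronic energy with zero-point energy, above the complex of the two partners. Enthalpy is next, at a 15.5 kcal/mol barrier at ωB97M-V/def2-TZVP//B3LYP-D3(BJ)/def2-SVP in the gas phase, in enthalpy, above the complex of the two partners. The quantity that enters a rate constant is the cost of reaching the saddle point once thermal motion and entropy are counted in. The harmonic treatment gives a 19.1 kcal/mol barrier at ωB97M-V/def2-TZVP//B3LYP-D3(BJ)/def2-SVP in the gas phase, in free energy (harmonic, 1 atm), above the complex of the two partners. The treatment of low modes gives an 18.0 kcal/mol barrier at ωB97M-V/def2-TZVP//B3LYP-D3(BJ)/def2-SVP in the gas phase, in free energy (low modes after Grimme, 1 atm), above the complex of the two partners. What does the standard state do to these two? The calculation has a 19.1 kcal/mol barrier at ωB97M-V/def2-TZVP//B3LYP-D3(BJ)/def2-SVP in the gas phase, in free energy (harmonic, 1 M), above the complex of the two partners and an 18.0 kcal/mol barrier at ωB97M-V/def2-TZVP//B3LYP-D3(BJ)/def2-SVP in the gas phase, in free energy (low modes after Grimme, 1 M), above the complex of the two partners.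

What do other levels say? Keeping the structures of the saddle point and of the minima on both sides as B3LYP-D3(BJ)/def2-SVP gave them, the barrier in electronic energy above the complex of the two partners in the gas phase is 12.8 kcal/mol at B3LYP-D3(BJ)/def2-SVP, 17.0 kcal/mol at M06-2X/def2-TZVP, 14.7 kcal/mol at ωB97X-D/def2-SVP and 16.1 kcal/mol at ωB97M-V/def2-TZVP. How far apart do they stand? Set against B3LYP-D3(BJ)/def2-SVP, M06-2X/def2-TZVP//B3LYP-D3(BJ)/def2-SVP raises the barrier, counted from the complex of the two partners, by 4.2 kcal/mol; both barriers are in electronic energy in the gas phase. Set against B3LYP-D3(BJ)/def2-SVP, ωB97X-D/def2-SVP//B3LYP-D3(BJ)/def2-SVP raises the barrier, counted from the complex of the two partners, by 1.9 kcal/mol; both barriers are in electronic energy in the gas phase.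

What of a surrounding medium? The barrier, counted from the complex of the two partners, rises by 1.2 kcal/mol on the way from the gas phase into a conductor-like polarizable continuum model of acetonitrile, at B3LYP-D3(BJ)/def2-SVP, in electronic energy, and the barrier, counted from the complex of the two partners, moves by 0.9 kcal/mol on the way from the gas phase into the SMD (solvation model based on density) continuum model of acetonitrile, at B3LYP-D3(BJ)/def2-SVP, in electronic energy: the two values count as about the same. The barrier, counted from the complex of the two partners, moves by 0.6 kcal/mol on the way from the gas phase into a conductor-like polarizable continuum model of toluene, at B3LYP-D3(BJ)/def2-SVP, in electronic energy: the two values count as about the same, and the barrier, counted from the complex of the two partners, moves by 0.4 kcal/mol on the way from the gas phase into the SMD (solvation model based on density) continuum model of toluene, at B3LYP-D3(BJ)/def2-SVP, in electronic energy: the two values count as about the same.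

Where does the step lead? The path ends with a reaction energy of -43.4 kcal/mol at B3LYP-D3(BJ)/def2-SVP in the gas phase, in electronic energy, between the minima at the two ends of the path. The calculation also has a reaction energy of -46.0 kcal/mol at ωB97M-V/def2-TZVP//B3LYP-D3(BJ)/def2-SVP in the gas phase, in electronic energy, between the minima at the two ends of the path. The blind forecast of -42.0 kcal/mol for the reaction energy in electronic energy between the minima at the two ends of the path at ωB97M-V/def2-TZVP//B3LYP-D3(BJ)/def2-SVP in the gas phase was 4.0 kcal/mol too high.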